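`COC(=O)C[C:2]#[N+:9][S-:1].C[CH:3]=[CH2:8]>>COC(=O)C[C:2]1=[N:9][S:1][C@H:3](C)[CH2:8]1`

`COC(=O)C[C:2]#[N+:9][S-:1].N#CC[CH:3]=[CH2:8]>>COC(=O)C[C:2]1=[N:9][S:1][C@@H:3](CC#N)[CH2:8]1`

Taken from left to right as drawn, the one reaction is a 1,3-dipolar cycloaddition of a nitrile sulfide to an alkene and so is the other.

The methyl member and the cyanomethyl member differ in one group, the substituent on C3: a methyl group in the methyl member, a cyanomethyl group in the cyanomethyl member, whose methylene carbon stands between C3 and the cyano group. The first reaction drawn is the methyl member, the second the cyanomethyl member. On the left-hand side of each stand two separate molecules: the same nitrile sulfide, with the chain S1, N9, C2 and an ester-bearing methylene group on C2, and an alkene whose double bond joins C3 to the terminal methylene carbon C8. On the right-hand side of each stands one molecule with a five-membered ring of S1, N9, C2, C8 and C3. Two bonds form, C2-C8 and S1-C3, and neither reaction breaks a bond between labelled atoms. C8-C3 drops to a single bond. C2-N9, a triple bond on the left-hand side, is a double bond on the right-hand side, and the formal charges on N9 and S1 are gone. The changed group sits directly on C3, an atom whose bonds change: on an alkene carbon on the left-hand side, on the ring carbon bonded to S1 on the right-hand side.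

Which member has the lower, that is the more negative, reaction energy is said only for differences above 1.0 kcal/mol; what is compared throughout is the reaction energy at B3LYP-D3(BJ)/def2-SVP in the gas phase; the four numbers rest on the structures optimised at B3LYP-D3(BJ)/def2-SVP, on which the harmonic frequencies are computed at the same level; a reaction energy is, for both members, the difference between the separate, relaxed molecules of the two sides, left-hand side subtracted from right-hand side; the conditions behind a free energy are an ideal gas at 1 atm for each molecule, and 298.15 K; both reactions join two molecules into one; the entropy lost with the free motion of two molecules enters only the free energy, with a plus sign.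

The reaction energies in electronic energy are -49.0 kcal/mol (the methyl member) and -50.9 kcal/mol (the cyanomethyl member): the cyanomethyl member is lower in reaction energy by 1.9 kcal/mol.

In free energy, -30.8 kcal/mol is computed as the reaction energy of the methyl member, -31.3 kcal/mol as that of the cyanomethyl member; with a difference of 0.5 kcal/mol no lower member is named.

On paper, the cyanomethyl member's reaction forwards and the methyl member's backwards add up to an exchange, whose energy is the cyanomethyl member's reaction energy less the methyl member's.

The step from electronic energy to free energy changes the reaction energy of the methyl member by +18.2 kcal/mol and that of the cyanomethyl member by +19.6 kcal/mol; that takes the difference from -1.9 kcal/mol to -0.5 kcal/mol: a change of 1.4 kcal/mol.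

Within the class (1,131 counted pairs from 621 reactions), one reaction energy shifts by 17.4 kcal/mol and a pair's difference by 0.7 kcal/mol (median sizes); in eight pairs out of ten the difference changes by 1.4 kcal/mol at most; a lower member is named in electronic energy in 879 pairs; in free energy that member stays lower in 802, gives way in none, and the call is too close in 77; this pair was itself counted.

On a further pair from this class, the difference in free energy can be put equal to the one in electronic energy, a rule that is off by 1.4 kcal/mol or less eight times out of ten; in 802 of the 879 ranked pairs the lower member stays the same; single reaction energies are shifted at least twice as much, 17.4 kcal/mol against 0.7 kcal/mol in the median; the accuracy of the harmonic treatment is not what these counts test.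

For this pair the rule is off by 1.4 kcal/mol, a miss within the 1.4 kcal/mol that covers eight pairs in ten; and a ranking is possible in electronic energy (the cyanomethyl member lower) but not in free energy.

How often such an estimate holds was counted on some computed cases of the class; for further cases it may hold less often.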